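`CO[C:8]1=[C:4](c2ccccn2)[CH2:9][N:6]=[N:2][CH2:3]1>>CO[C:8]([C:4](c1ccccn1)=[CH2:9])=[CH2:3].[N:6]#[N:2]`

`CO[C:8]1=[C:4](COC(C)=O)[CH2:9][N:6]=[N:2][CH2:3]1>>CO[C:8]([C:4](COC(C)=O)=[CH2:9])=[CH2:3].[N:6]#[N:2]`

One class holds both reactions shown: taken from left to right as drawn, either one is a retro-Diels-Alder loss of dinitrogen from a 3,6-dihydropyridazine to a diene.

The single change between the two structures is the group on C4: the 2-pyridyl member carries a 2-pyridyl group there, the acetoxymethyl member an acetoxymethyl group. Each left-hand side is one molecule, a six-membered ring. In that ring, C4 is double-bonded to C8, which bears a methoxy group. C3 and C9 are methylene carbons, and each is bonded to one nitrogen of the double bond N2-N6. Each right-hand side is two molecules, an open-chain diene and dinitrogen. In both members, C9-N6 and C3-N2 break, and the ring is gone. C9-C4 and C8-C3 each rise to a double bond, which gives the diene its two methylene ends. C4-C8 drops to a single bond, and N2-N6 rises to a triple bond. On the left-hand side, the changed group sits directly on C4, an atom whose bonds to C8 and C9 both change, and C9 next to it is an end of a broken bond. On the right-hand side, the group sits on the same atom, C4, an inner carbon of the diene.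

A reaction energy is, for both members, the difference between the separate, relaxed molecules of the two sides, left-hand side subtracted from right-hand side; reaction energies are ranked with their signs, the more negative being the lower, and not ranked at 1.0 kcal/mol or less apart; neither the level nor the medium changes: each number is a reaction energy at B3LYP-D3(BJ)/def2-SVP in the gas phase; structures are not part of the comparison: reactants and products are those of B3LYP-D3(BJ)/def2-SVP, and so are the harmonic frequencies; each free energy is that of ideal gases at 1 atm and 298.15 K; both reactions split one molecule into two; the entropy gained with the new free motion enters only the free energy, with a minus sign.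

The 2-pyridyl member has a reaction energy of -30.1 kcal/mol in electronic energy, the acetoxymethyl member one of -32.5 kcal/mol: a difference of 2.4 kcal/mol, and the acetoxymethyl member lies lower.

For the reaction energy in free energy the calculation returns -44.3 kcal/mol for the 2-pyridyl member and -46.7 kcal/mol for the acetoxymethyl member: the acetoxymethyl member is lower in reaction energy by 2.4 kcal/mol.

The difference, the acetoxymethyl member's reaction energy less the 2-pyridyl member's, is itself a reaction energy: that of a formal exchange, the acetoxymethyl member's reaction run forwards and the 2-pyridyl member's run backwards.

As the kind of energy changes, the 2-pyridyl member's reaction energy shifts by -14.2 kcal/mol, the acetoxymethyl member's by -14.2 kcal/mol; the difference is -2.4 kcal/mol both times: unchanged to the tenth.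

The count for this class covers 315 pairs built from 253 reactions: a pair's difference changes by a median of 0.4 kcal/mol, against 14.8 kcal/mol for a reaction energy alone, both as sizes; in eight pairs out of ten the change is 0.8 kcal/mol or less; 240 pairs can be ranked in electronic energy, and in free energy the ranking is unchanged in 216, reversed in none and lost, as too close, in 24; this pair was itself counted.

For one more pair from the class, estimate the difference in free energy by the one in electronic energy; eight times out of ten the two lie within 0.8 kcal/mol; in 216 of the 240 ranked pairs the lower member stays the same; one reaction energy alone shifts by 14.8 kcal/mol in the median, at least double the 0.4 kcal/mol of a difference; the accuracy of the harmonic treatment is not what these counts test.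

In this pair the difference is the same to the tenth at both settings, within the rule's 0.8 kcal/mol; and the acetoxymethyl member keeps the lower reaction energy from electronic energy to free energy.

How often such an estimate holds was counted on some computed cases of the class; for further cases it may hold less often.

B3LYP-D3(BJ)/def2-SVP puts the electronic reaction energies too high: on the same geometries ωB97M-V/def2-TZVP gives -38.1 kcal/mol for the 2-pyridyl member and -38.6 kcal/mol for the acetoxymethyl member. By those values the two reaction energies are too close to rank. In free energy, by the same corrections as above, they become -52.3 kcal/mol for the 2-pyridyl member and -52.8 kcal/mol for the acetoxymethyl member, so there the two reaction energies are too close to rank.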